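Read from the drawing, the nitrone `C=C/[CH:1]=[N+:8](/C)[O-:2]` has a vinyl group on C1, the carbon that is double-bonded to N8. C1 also holds one hydrogen. N8 carries a methyl group and a formal positive charge, and its other neighbour, O2, carries the formal negative charge. The alkene `O=C1OC[CH:5]=[CH:4]1` is a ring of five atoms, and its double bond joins C5 to C4. C4 stands next to the ring's carbonyl carbon, the carbon of the ester group; C5 stands next to the ring's methylene group, which leads round to the ring oxygen. Each of these two alkene carbons bears one hydrogen. The drawn product is `C=C[C@H:1]1[N:8](C)[O:2][C@H:4]2C(=O)OC[C@@H:5]12`.

The step drawn here, read from left to right, is a 1,3-dipolar cycloaddition of a nitrone to an alkene.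

In the drawing, C1-C5 forms and O2-C4 forms, so C1, N8, O2, C4 and C5 close a new ring of five atoms, which shares the edge C5-C4 with the ring of the alkene. C1-N8 drops to a single bond, and C5-C4 drops to a single bond. The vinyl group stays on C1 and the methyl group stays on N8, and the drawn product carries no formal charges. The transition state on this path is exo: the rest of the alkene's ring, the ring that holds C5 and C4, points away from the dipole's middle atom, N8.

What the drawing leaves open is how the energy and the bonds run along the path. What follows is electronic energy at B3LYP-D3(BJ)/def2-SVP in the gas phase, with each barrier counted from the complex of the two partners, wherever nothing else is named. The bond orders are of Wiberg's kind, in the IAO basis.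

The atoms to watch are C1 with C5, and O2 with C4. 50% into the stretch of the path in which the bonds change, the electronic energy at B3LYP-D3(BJ)/def2-SVP in the gas phase stands at 18.9 kcal/mol above the complex of the two partners; C1-C5 is 2.19 Å long (bond order 0.37), O2-C4 is 2.05 Å long (0.35).

Where does the transition state lie? The transition state lies at 56% of the stretch of the path in which the bonds change.

How high does the path stand there? The calculation gives a barrier of 19.2 kcal/mol at B3LYP-D3(BJ)/def2-SVP in the gas phase, in electronic energy, above the complex of the two partners, beside a barrier of 21.6 kcal/mol at ωB97M-V/def2-TZVP//B3LYP-D3(BJ)/def2-SVP in the gas phase, in electronic energy, above the complex of the two partners.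

How far have the two forming bonds come at the transition state? The two forming bonds have made 46% of their change in bond order at the transition state, on average: by that measure (under 40% early, over 60% late) it is central; where it lies on the way, in per cent of the stretch, is another measure. The path runs in one stage.

The same two pairs of atoms, C1 with C5 and O2 with C4, are the ones to read again. 75% into the stretch of the path in which the bonds change, the electronic energy at B3LYP-D3(BJ)/def2-SVP in the gas phase stands at 13.8 kcal/mol above the complex of the two partners; C1-C5 is 1.88 Å long (bond order 0.71), O2-C4 is 1.82 Å long (0.64).

The path goes on beyond the point at 75% of that stretch: the energy there is still 21.8 kcal/mol above the minimum at the product end of the path. The step carries a reaction energy of -8.0 kcal/mol at B3LYP-D3(BJ)/def2-SVP in the gas phase, in electronic energy, between the minima at the two ends of the path.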